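I read the groups first. The reactant is `N[C:8](=[O:2])[CH:6](O)[NH2:5]`. C8 is a carbonyl carbon: it carries O2 and an amino group, and it is bonded to C6. C6 carries a hydrogen, a hydroxyl group and the amino nitrogen N5.

The product is `N[C:8]1([NH2:5])[O:2][CH:6]1O`. There C8, O2 and C6 make a three-membered ring, and N5 sits on C8. I list the changes. C8-N5 forms. C6-O2 forms. C6-N5 breaks. C8-O2 drops to a single bond. The amino group changes carbons and the carbonyl oxygen closes a ring.

What would one expect from the drawing alone? The forecaster reasoned that the product should lie high in energy, because the amide is given up and a small ring is made. It reasoned that a neutral amino group would be a poor leaving group with no proton transfer to help it. On both counts it expected a high barrier. The forecaster thought that the hydroxyl group on C6 could support positive charge at that carbon, so it expected C6-N5 to be stretched a good deal at the saddle point. The forecaster argued that closing O2 onto C6 would demand a sharp squeeze of the angle at C8. It therefore expected C6-O2 to be the less developed of the two, with only a weak bond.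

The RGD1 data set reports no path followed from this saddle point at a DFT level; it assigned the saddle point to this reaction with a trained classifier. The saddle point and the energies are the set's: electronic energies at B3LYP-D3/TZVP in the gas phase, each side as the set optimised it. Ours, at B3LYP-D3(BJ)/def2-SVP on the set's geometries, are the bond orders (Wiberg, IAO basis) and the IAO charges.

Now the picture at the saddle point. The reacting atoms form a ring of four atoms. The optimised structure has 1.55 Å for C8-N5 and 2.27 Å for C6-O2 and 2.12 Å for C6-N5 at the transition state. I take the breaking bond: the forecast of 2.10 Å for C6-N5 was 0.02 Å too short, which counts as a hit. For the ring-closing contact, the forecast of 2.00 Å for C6-O2 was 0.27 Å too short.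

How far has each bond come? In shares, C8-N5 has made 73% of its change in bond order. The forecast that C6-N5 would be further along than C6-O2 at the transition state holds: at the transition state, C6-O2 is less advanced than C6-N5; by the shares of their change, 67% for C6-N5 and 15% for C6-O2. I also note that at the transition state, C8-N5 is further along than C6-O2. What about the carbonyl bond? The calculation finds C8-O2 with a bond order of 1.27 at the transition state. On the whole, the three forming and breaking bonds have made 52% of their change in bond order on average, and the transition state is central.

Only now the energies. How high is the climb? It comes out as a barrier of 81.0 kcal/mol above the reactant. On that height: the blind forecast of 75.0 kcal/mol for the barrier was 6.0 kcal/mol too low. Comparing the two sides gives a reaction energy that comes to 39.9 kcal/mol. The way back has a reverse barrier of 41.1 kcal/mol above the product.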